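A: How far can the median barrier of a class stand in for the barrier of one of its members? I have a case to try it on.
B: Start with the structures, then.
A: The reactant is `C=C(C)C1(O)C=C1N`, with labels `C=[C:1](C)[C:4]1(O)[CH:5]=[C:7]1N`. It holds a three-membered carbon ring. C4 carries the hydroxyl group and the isopropenyl group, which is attached through C1. C7 carries the amino group and is drawn with a double bond to C5.
B: And the product?
A: `C=C(C)C1(N)C=C1O`, with labels `C=[C:1](C)[C:7]1(N)[CH:5]=[C:4]1O`. Now C1 is attached to C7, beside the amino group, and the double bond of the ring is drawn between C4 and C5.
B: So the isopropenyl group moves from one ring carbon to the other.
A: Yes. C4-C1 breaks and C7-C1 forms. In the drawings C4-C5 rises to a double bond and C7-C5 drops to a single bond.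
B: By what are the members one class, and over which reactions are its numbers counted?
A: Both points have a fixed wording.

The class is defined by the bonds that form, break and change their bond order (C7-C1 forms, C4-C1 breaks, and C4-C5 and C7-C5 change their bond order), by one reactant molecule and by the RGD1 data set, computed anew at B3LYP-D3(BJ)/def2-SVP; nothing else is shared by rule.

The numbers of the class are counted over 55 of the reactions of this class from the RGD1 data set that we have computed anew, each with a path of our own that joins its two ends.

B: Before you name an energy, give me the convention.
A: For what comes next, the level is ωB97M-V/def2-TZVP//B3LYP-D3(BJ)/def2-SVP in the gas phase and the energies are given in electronic energy, unless something else is named; a barrier is counted from the minimum at the reactant end of the path.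
B: Then what does the card offer as its anchor?
A: It offers a median barrier of the class of 66.0 kcal/mol in electronic energy above the minimum at the reactant end of the path.
B: A median says nothing of this molecule by itself. What does the card say for our case when our case is kept out of the count?
A: Set against the later calculation, the class card's estimate of 65.7 kcal/mol for the barrier in electronic energy above the minimum at the reactant end of the path at ωB97M-V/def2-TZVP//B3LYP-D3(BJ)/def2-SVP in the gas phase, made without this reaction, came out 13.0 kcal/mol too low.
B: How does the card do when it is tested on its own members?
A: That test yields a mean absolute error of 13.1 kcal/mol for the card's own estimate of the barrier in electronic energy (the median of the other members), each member left out in turn. As a count, for 7% of the members the left-out estimate lies within two kcal/mol of the calculated barrier.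
B: Now the reaction's own energies.
A: The calculation finds a 78.7 kcal/mol barrier in electronic energy above the minimum at the reactant end of the path at ωB97M-V/def2-TZVP//B3LYP-D3(BJ)/def2-SVP in the gas phase. From end to end of the path there is a reaction energy of 7.7 kcal/mol in electronic energy between the minima at the two ends of the path at ωB97M-V/def2-TZVP//B3LYP-D3(BJ)/def2-SVP in the gas phase.
B: Turn to the lengths. Over what range do the two bonds lie in the class?
A: For the forming bond the card has a 10th-percentile C7-C1 length of 1.73 Å at the transition states of the class and a 90th-percentile C7-C1 length of 2.38 Å. For the breaking bond it has a 10th-percentile C4-C1 length of 1.76 Å and a 90th-percentile C4-C1 length of 2.33 Å.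
B: And its estimates for our two bonds?
A: For the forming bond, the class card's estimate of 1.95 Å for C7-C1 at the transition state, made without this reaction, came out 0.39 Å too short. For the breaking bond, the class card's estimate of 1.94 Å for C4-C1 at the transition state, made without this reaction, came out 0.42 Å too short.
B: How do the two lengths stand to one another at this reaction's own saddle point?
A: In the optimised structure, C7-C1 at the transition state, 2.34 Å, and C4-C1, 2.36 Å, are about the same.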